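`Fc1ccc([NH2+:4][BH3-:6])cc1.C[N:3]=[CH2:8]>>Fc1ccc([NH:4][BH2:6])cc1.C[NH:3][CH3:8]`

`C1CC1[NH2+:4][BH3-:6].C[N:3]=[CH2:8]>>C1CC1[NH:4][BH2:6].C[NH:3][CH3:8]`

One class holds both reactions shown: taken from left to right as drawn, either one is a transfer of two hydrogens from an amine borane to an imine.

Both reactions share their imine on the left-hand side and their dimethylamine on the right-hand side. That imine has a methyl group on N3, a double bond between N3 and C8, and C8 as its methylene end. Beside it, on the left-hand side of the 4-fluorophenyl member and of the cyclopropyl member alike, stands an amine borane in which N4 carries H4 and a positive formal charge, while B6 carries H6 and a negative formal charge. The right-hand side of each reaction holds dimethylamine and an aminoborane with no formal charge on N4 or B6. Two bonds are new on the right-hand side: H4-N3 and H6-C8. Two are gone: H4-N4 and B6-H6. C8-N3 drops to a single bond. The one group changed is the substituent on N4: a 4-fluorophenyl ring in the 4-fluorophenyl member, a cyclopropyl ring in the cyclopropyl member. On both sides of either reaction, this group stands directly on N4, an atom whose bonds change, and is attached through a ring carbon. The fluorine of the 4-fluorophenyl group stands further off, at the ring position opposite that carbon.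

Lower means more negative or less positive, and a lower member is named only where the two differ by more than 1.0 kcal/mol; either member's reaction energy is a difference between the separate, relaxed molecules of the two sides: right-hand side less left-hand side; the four reaction energies are electronic energies, computed at B3LYP-D3(BJ)/def2-SVP; in the solvent model no structure is relaxed again: reactants and products stand as optimised in the gas phase. In the gas phase the reaction energy of the 4-fluorophenyl member is -35.1 kcal/mol and that of the cyclopropyl member -30.3 kcal/mol, so that the 4-fluorophenyl member lies 4.8 kcal/mol lower. In a conductor-like polarizable continuum model of toluene the 4-fluorophenyl member shows a reaction energy of -29.8 kcal/mol, the cyclopropyl member one of -25.7 kcal/mol, so that the 4-fluorophenyl member lies 4.1 kcal/mol lower. Run the cyclopropyl member's reaction forwards and the 4-fluorophenyl member's backwards, on paper: the energy of that exchange is the cyclopropyl member's reaction energy less the 4-fluorophenyl member's. The shifts from the gas phase to the conductor-like model of toluene are +5.3 kcal/mol (the 4-fluorophenyl member) and +4.6 kcal/mol (the cyclopropyl member); that takes the difference from +4.8 kcal/mol to +4.1 kcal/mol: a change of 0.7 kcal/mol. Within the class (151 counted pairs from 125 reactions), signs aside, the median is 6.0 kcal/mol for a reaction energy's shift and 0.3 kcal/mol for a difference's change, and 0.6 kcal/mol bounds the change in eight pairs out of ten; a lower member is named in the gas phase in 95 pairs; in the conductor-like model of toluene that member stays lower in 93, gives way in none, and the call is too close in 2; this pair was itself counted. If the pair is a new one of this class, the difference in the gas phase serves as the estimate in the conductor-like model of toluene, to within 0.6 kcal/mol eight times out of ten; of the 95 ranked pairs the ranking survives in 93; the 0.3 kcal/mol of a difference compares with 6.0 kcal/mol for a reaction energy on its own: at least double; the accuracy of the continuum model is not what these counts test. In this pair the difference changes by 0.7 kcal/mol, outside the rule's 0.6 kcal/mol; the ranking is the same both times: the 4-fluorophenyl member lies lower in the gas phase and in the conductor-like model of toluene.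

How often such an estimate holds was counted on some computed cases of the class; for further cases it may hold less often.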